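Take a six-membered ring that carries a trifluoromethyl group on one alkene carbon and a pyridine ring on the other, the pyridine joined through the carbon next to its own nitrogen, and read the reaction as drawn: `FC(F)(F)[C:8]1=[C:1](c2ccccn2)[CH2:7][N:6]=[N:4][CH2:3]1>>FC(F)(F)[C:8]([C:1](c1ccccn1)=[CH2:7])=[CH2:3].[N:6]#[N:4]`. As drawn, from left to right, this step is a retro-Diels-Alder loss of dinitrogen from a 3,6-dihydropyridazine to a diene.

What exactly is the reactant? Read round the ring of `FC(F)(F)[C:8]1=[C:1](c2ccccn2)[CH2:7][N:6]=[N:4][CH2:3]1` and you meet C8, C1, C7, N6, N4 and C3, and then C3 is bonded back to C8. C8 and C1 share the ring's carbon-carbon double bond. C8 bears the trifluoromethyl group, and C1 bears the pyridine ring. C7 and C3 are methylene carbons, each with two hydrogens. Are those two carbons alike? Their neighbours tell you: C7 is bonded to C1, on the pyridine side, and C3 is bonded to C8, on the trifluoromethyl side. N4 and N6 share a double bond and bear nothing beyond their ring neighbours.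

Which bonds break? Two of them: C7-N6 and C3-N4. Those are the two links between the nitrogen pair and the carbon atoms of the ring. What becomes of the nitrogen pair? N4-N6, a double bond as drawn, is the triple bond of dinitrogen in `N#N`. And the carbon atoms? In `[CH2:7]=[C:1]([C:8](=[CH2:3])C(F)(F)F)c1ccccn1` the ring is gone: C7-C1 rises to a double bond, C8-C3 rises to a double bond, and C1-C8 drops to a single bond. C7 and C3 are now methylene ends of an open diene, with the pyridine ring still on C1 and the trifluoromethyl group still on C8.

B3LYP-D3(BJ)/def2-SVP, gas phase, for energies, geometries and harmonic frequencies alike; in this class one molecule passes through the saddle point, and both barriers count from the reactant at its lowest located minimum. Added here is the change in zero-point energy, the energy that a molecule's vibrations keep even at absolute zero. A correction of -2.0 kcal/mol leads from 13.0 kcal/mol in electronic energy to 11.0 kcal/mol with zero-point energy. Over 337 counted reactions of the class: a median of -1.8 kcal/mol, -2.0 kcal/mol to -1.6 kcal/mol for four in five. What to try on a further reaction of the class: take off 1.8 kcal/mol, allow a margin of 0.2 kcal/mol; at least four cases in five stayed inside that. What the median correction gives here, 11.2 kcal/mol, misses the computed 11.0 kcal/mol by 0.2 kcal/mol: inside the margin.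

How often such an estimate holds was counted on some computed cases of the class; for further cases it may hold less often.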